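In `C[C@:7](c1ccoc1)([CH2:8][CH:5]=[CH2:1])[CH:3]=[CH2:2]` the quaternary carbon C7 carries four different groups: a methyl group, a furan ring attached through one of its carbons away from the oxygen, a vinyl group made of C3 and C2, and an allyl group made of C8, C5 and C1. The two terminal methylene carbons, C1 and C2, are unsubstituted, and they are the ends of a chain of six carbons that runs C1, C5, C8, C7, C3, C2. The product `C/[C:7](c1ccoc1)=[CH:3]/[CH2:2][CH2:1][CH:5]=[CH2:8]` shows what happens along this chain. C1-C2 forms and C8-C7 breaks. C5-C8 rises to a double bond and so does C7-C3, while C1-C5 drops to a single bond and C3-C2 drops to a single bond. The methyl group and the furan ring, attached to a saturated carbon in the reactant, end up on the alkene carbon C7 of the product, and the stereocentre at C7 is lost. At the saddle point the reacting atoms form a ring of six atoms in a chair shape. All structures, the saddle point and the minima on either side of it, were optimised at B3LYP-D3(BJ)/def2-SVP; every other level enters as a single point on those geometries.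

How high is the barrier of this step, and what does the reaction energy come to? By convention, what follows is electronic energy at B3LYP-D3(BJ)/def2-SVP in the gas phase wherever nothing else is named, with each barrier counted from the reactant at its lowest located minimum. The optimisation level yields a 30.2 kcal/mol barrier in electronic energy above the reactant at its lowest located minimum at B3LYP-D3(BJ)/def2-SVP in the gas phase. For the balance between the two sides it returns a -6.0 kcal/mol reaction energy in electronic energy between the separate, relaxed molecules of the two sides at B3LYP-D3(BJ)/def2-SVP in the gas phase.

What do the other levels give on the same structures? The nearest in name comes with a 32.1 kcal/mol barrier in electronic energy above the reactant at its lowest located minimum at B3LYP/6-31G(d)//B3LYP-D3(BJ)/def2-SVP in the gas phase, and set against B3LYP-D3(BJ)/def2-SVP, B3LYP/6-31G(d)//B3LYP-D3(BJ)/def2-SVP raises the barrier, counted from the reactant at its lowest located minimum, by 1.8 kcal/mol, both in electronic energy in the gas phase. Its balance between the two sides is a -9.0 kcal/mol reaction energy in electronic energy between the separate, relaxed molecules of the two sides at B3LYP/6-31G(d)//B3LYP-D3(BJ)/def2-SVP in the gas phase. Next stands a 32.3 kcal/mol barrier in electronic energy above the reactant at its lowest located minimum at PBE0-D3(BJ)/def2-SVP//B3LYP-D3(BJ)/def2-SVP in the gas phase; set against B3LYP-D3(BJ)/def2-SVP, PBE0-D3(BJ)/def2-SVP//B3LYP-D3(BJ)/def2-SVP raises the barrier, counted from the reactant at its lowest located minimum, by 2.1 kcal/mol, both in electronic energy in the gas phase. The step then shows a 35.6 kcal/mol barrier in electronic energy above the reactant at its lowest located minimum at M06-2X/6-311+G(d,p)//B3LYP-D3(BJ)/def2-SVP in the gas phase, where set against B3LYP-D3(BJ)/def2-SVP, M06-2X/6-311+G(d,p)//B3LYP-D3(BJ)/def2-SVP raises the barrier, counted from the reactant at its lowest located minimum, by 5.4 kcal/mol, both in electronic energy in the gas phase. With the same basis set, set against B3LYP-D3(BJ)/def2-SVP, ωB97X-D/6-311+G(d,p)//B3LYP-D3(BJ)/def2-SVP raises the barrier, counted from the reactant at its lowest located minimum, by 7.6 kcal/mol, both in electronic energy in the gas phase. Finally, set against B3LYP-D3(BJ)/def2-SVP, ωB97M-V/def2-TZVP//B3LYP-D3(BJ)/def2-SVP raises the barrier, counted from the reactant at its lowest located minimum, by 7.7 kcal/mol, both in electronic energy in the gas phase.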